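The reaction is drawn as `c1cc(ccc1OCC)[C@H]1N(C(=O)[C@@H]1[OH:3])c1cc(c(OC)c(OC)c1)OC.[n+:8]1([C:5](C)=O)ccc(cc1)N(C)C.CC(C([O-:6])=O)C>>[C:5](=O)(C)[O:3][C@H]1C(N(c2cc(OC)c(OC)c(c2)OC)[C@@H]1c1ccc(cc1)OCC)=O.O=C([OH:6])C(C)C.CN(c1cc[n:8]cc1)C`. The substrate has a four-membered lactam ring, with an ethoxyphenyl group on one ring carbon and a trimethoxyphenyl group on the ring nitrogen. Its hydroxyl group, O3-H3, stands on the ring carbon next to the carbonyl. The acetyl dimethylaminopyridinium bears its acetyl group on the ring nitrogen N8 through the acetyl carbon C5, and the formal positive charge stands on N8. A dimethylamino group occupies the ring position opposite N8. The isobutyrate carries its formal negative charge on O6. On the product side, O3 bears the acetyl group, O6 bears the former H3, and N8 is the neutral ring nitrogen of the pyridine. Thus O3-C5 forms, H3-O6 forms, C5-N8 breaks and O3-H3 breaks. The change drawn is an acyl transfer from an acyl pyridinium ion to an alcohol, with a carboxylate taking the proton.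

The forecaster saw the drawings, the bonds that change, the method and the questions, but no number. The forecaster pictured the reactants in the gas phase as a tight ion pair. It judged the acyl pyridinium to be a very strong acylating agent. The forecaster reasoned that the hydroxyl group beside the lactam carbonyl would be a poorer nucleophile. Reaching the transition state should require reorganising the ion pair and bending the acetyl group out of conjugation, at some cost in electrostatic attraction. From these costs the forecaster inferred a figure for the barrier. The forecaster reasoned that in the gas phase the charged base would pull the proton early. It argued that O3 would need negative charge built up to attack the strongly electrophilic C5, and that the proton should be mostly transferred at the saddle point. It expected H3-O6 to be nearly a full bond but slightly stretched and O3-H3 to be clearly elongated.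

Barriers count from the starting minimum, as gas-phase electronic energy; in that minimum the molecules lie together as a single complex. Both geometries and energies rest on a neural network potential, OrbMol v2. The potential was built to copy ωB97M-V/def2-TZVPD. A small network trained on similar steps at the potential's target DFT level corrected each electronic energy. The step as a whole comes to a -8.5 kcal/mol reaction energy, between the minima at either end, with the products still together as one complex. The climb comes out as an activation barrier of 9.6 kcal/mol. The blind guess of 12.0 kcal/mol for the barrier ended up 2.4 kcal/mol too high. The barrier counts from one conformer and arrangement of the partners, and a lower one is not ruled out.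

The bonds come next, and the Wiberg bond orders were computed with GFN2-xTB. Around the acetyl carbon the computation shows O3-C5 with a bond order of 0.23 in the transition state and C5-N8 with a bond order of 0.86. Around the proton stand O3-H3 with a bond order of 0.22 and H3-O6 with a bond order of 0.61.

The lengths give the same four bonds in ångström. On the nitrogen side of the acetyl carbon, the optimised structures have C5-N8 at 1.46 Å at the path's reactant end and C5-N8 measuring 1.51 Å at the transition state. On the oxygen side they have O3-C5 of length 2.10 Å in the transition structure and O3-C5 measuring 1.38 Å at the path's end. The hydroxyl group of the substrate has O3-H3 measuring 1.00 Å at the start of the path and O3-H3 measuring 1.40 Å in the transition state. The guess of 1.42 Å for O3-H3 lay 0.02 Å too long. The carboxyl oxygen O6 has H3-O6 measuring 0.98 Å at the path's end and H3-O6 measuring 1.08 Å at the transition state. The forecast of 1.08 Å for H3-O6 came out right to the printed digit. The electronic energies include no zero-point energy, and a hydrogen moves in this step. At the end of this path the pyridine has left the carbon; a shallow tetrahedral adduct on the way is not ruled out at the reference level.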